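`Fc1cc(F)cc([C@H:5]([CH:9]=[CH2:7])[O:8][C:4](C(Cl)(Cl)Cl)=[NH:1])c1`

Look at what sits on the reacting atoms. C5 carries the difluorophenyl ring, a hydrogen and O8, and it is joined to C9 of a vinyl group whose bare methylene end is C7. C4 stands between O8 and N1, carries a trichloromethyl group and is double-bonded to N1, which bears a hydrogen. The step as drawn is `Fc1cc(F)cc([C@H:5]([CH:9]=[CH2:7])[O:8][C:4](C(Cl)(Cl)Cl)=[NH:1])c1>>Fc1cc(F)cc(/[CH:5]=[CH:9]\[CH2:7][NH:1][C:4](C(Cl)(Cl)Cl)=[O:8])c1`. As drawn, from left to right, this step is a [3,3]-sigmatropic rearrangement of an allylic imidate to an amide (the Overman type). In the drawing, N1-C7 forms and O8-C5 breaks. Meanwhile C4-O8 rises to a double bond, N1-C4 drops to a single bond, C5-C9 rises to a double bond and C9-C7 drops to a single bond. At the transition state the reacting atoms form a ring of six atoms, in a chair.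

What would a chemist make of these groups? The aryl ring on C5 should ease positive character as O8-C5 lengthens. The forecaster expected the breaking of O8-C5 to run ahead of the making of N1-C7. The forecaster reasoned that the trichloromethyl group would make the amide very stable (a mistaken attribution, as that stability comes mainly from the amide's own C=O bond and resonance), so the transition state should come early. The forecaster reasoned that conjugation of the new alkene with the arene should lower the barrier somewhat. The shift was expected to pass a single saddle with no intermediate.

Now for the calculation. What follows is electronic energy at B3LYP-D3(BJ)/def2-SVP in the gas phase wherever nothing else is named, with each barrier counted from the minimum at the reactant end of the path. Also, by bond order is meant the Wiberg bond order in the IAO basis, by charge the IAO charge.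

Where does the transition state lie? The transition state lies at 41% of the stretch of the path in which the bonds change. The two bonds to look at are N1-C7 and O8-C5: 41% into the stretch of the path in which the bonds change, the electronic energy at B3LYP-D3(BJ)/def2-SVP in the gas phase stands at 27.3 kcal/mol above the minimum at the reactant end of the path; N1-C7 is 2.31 Å long (bond order 0.23), O8-C5 is 2.00 Å long (0.35).

How high is the climb? The calculation yields a barrier in electronic energy above the minimum at the reactant end of the path at ωB97M-V/def2-TZVP//B3LYP-D3(BJ)/def2-SVP in the gas phase that comes to 35.2 kcal/mol. The path itself shows a barrier in electronic energy above the minimum at the reactant end of the path at B3LYP-D3(BJ)/def2-SVP in the gas phase that comes to 27.3 kcal/mol. The blind forecast of 25.0 kcal/mol for the barrier in electronic energy above the minimum at the reactant end of the path at B3LYP-D3(BJ)/def2-SVP in the gas phase lies 2.3 kcal/mol under the calculated value.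

As to where the saddle point sits on the way, the blind forecast that the transition state would be early does not hold: judged by how far the bond changes have come at the transition state, 42% on average (under 40% early, over 60% late), the transition state is central; the per cent of the stretch says where it lies on the way, which is another measure.

Do the two bonds change together or one after the other? O8-C5 reaches half of its change at 33% of the stretch of the path in which the bonds change, while N1-C7 reaches half of its change at 61% of that stretch. At the transition state, O8-C5 is further along than N1-C7. The blind forecast that O8-C5 would change before N1-C7 along the path holds: along the path O8-C5 changes before N1-C7. The forecast that the path would run in one stage holds: the path runs in one stage.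

Then comes the pair N1-C7 and O8-C5 once more: 98% into the stretch of the path in which the bonds change, the electronic energy at B3LYP-D3(BJ)/def2-SVP in the gas phase stands at 0.5 kcal/mol below the minimum at the reactant end of the path; N1-C7 is 1.56 Å long (bond order 0.90), O8-C5 is 2.46 Å long (0.02). At 98% of that stretch the path is not yet at its end: the energy there lies 22.3 kcal/mol above the minimum at the product end of the path. The calculation gives a reaction energy in electronic energy between the minima at the two ends of the path at B3LYP-D3(BJ)/def2-SVP in the gas phase that comes to -22.8 kcal/mol.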